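Here is the step as drawn, and I want you to read it for the bonds that have to be made and broken: `CO/[CH:4]=[CH:2]/[CH:6]=[CH:8]/C.FC[CH:3]=[O:9]>>CO[C@H:4]1[CH:2]=[CH:6][C@@H:8](C)[O:9][C@H:3]1CF`. Two bonds form, C4-C3 and C8-O9. What gives way on the other side? C3-O9 drops to a single bond, C4-C2 drops to a single bond, and C6-C8 drops to a single bond, while C2-C6 rises to a double bond. As drawn, from left to right, this step is a hetero-Diels-Alder reaction of a diene with a heterodienophile.

Where was the geometry found? The saddle point and the minima on both sides were optimised at B3LYP-D3(BJ)/def2-SVP. At the saddle point the reacting atoms form a ring of six atoms, and the shape is endo. Every other level you will meet today is a single point on those geometries. Three questions are open, then. How high is the barrier? What is the reaction energy? And how far does each number differ from level to level?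

What follows is electronic energy at B3LYP-D3(BJ)/def2-SVP in the gas phase, with each barrier counted from the separated molecules, wherever nothing else is named. Your starting point for the saddle is a barrier of 17.0 kcal/mol in electronic energy above the separated molecules at B3LYP-D3(BJ)/def2-SVP in the gas phase. For the two ends of the step, the calculation finds a reaction energy of -23.4 kcal/mol in electronic energy between the separate, relaxed molecules of the two sides at B3LYP-D3(BJ)/def2-SVP in the gas phase. Keep both in mind, because everything else is set against them.

Now take the other levels one name at a time. What does the saddle point cost you at the first of them? On those geometries you have a barrier of 25.3 kcal/mol in electronic energy above the separated molecules at B3LYP/6-31G(d)//B3LYP-D3(BJ)/def2-SVP in the gas phase. For the two ends you now have a reaction energy of -16.4 kcal/mol in electronic energy between the separate, relaxed molecules of the two sides at B3LYP/6-31G(d)//B3LYP-D3(BJ)/def2-SVP in the gas phase. With B3LYP-D3(BJ)/def2-SVP as the reference, B3LYP/6-31G(d)//B3LYP-D3(BJ)/def2-SVP gives a barrier, counted from the separated molecules, that is 8.3 kcal/mol higher, in electronic energy in the gas phase.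

Keep that functional and change the basis set. Ask the same two questions again. The saddle point now stands at a barrier of 25.6 kcal/mol in electronic energy above the separated molecules at B3LYP/def2-SVP//B3LYP-D3(BJ)/def2-SVP in the gas phase. Beside it you write down a reaction energy of -16.4 kcal/mol in electronic energy between the separate, relaxed molecules of the two sides at B3LYP/def2-SVP//B3LYP-D3(BJ)/def2-SVP in the gas phase. With B3LYP-D3(BJ)/def2-SVP as the reference, B3LYP/def2-SVP//B3LYP-D3(BJ)/def2-SVP gives a barrier, counted from the separated molecules, that is 8.6 kcal/mol higher, in electronic energy in the gas phase.

Next comes another functional, on the basis set you have just seen. Here you read a barrier of 15.1 kcal/mol in electronic energy above the separated molecules at PBE0-D3(BJ)/def2-SVP//B3LYP-D3(BJ)/def2-SVP in the gas phase. The two ends of the step come out with a reaction energy of -30.7 kcal/mol in electronic energy between the separate, relaxed molecules of the two sides at PBE0-D3(BJ)/def2-SVP//B3LYP-D3(BJ)/def2-SVP in the gas phase. With B3LYP-D3(BJ)/def2-SVP as the reference, PBE0-D3(BJ)/def2-SVP//B3LYP-D3(BJ)/def2-SVP gives a barrier, counted from the separated molecules, that is 1.9 kcal/mol lower, in electronic energy in the gas phase.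

What happens when you change the basis set once more? The calculation now has a barrier of 19.5 kcal/mol in electronic energy above the separated molecules at PBE0-D3(BJ)/def2-TZVP//B3LYP-D3(BJ)/def2-SVP in the gas phase. Write next to it a reaction energy of -25.4 kcal/mol in electronic energy between the separate, relaxed molecules of the two sides at PBE0-D3(BJ)/def2-TZVP//B3LYP-D3(BJ)/def2-SVP in the gas phase. With B3LYP-D3(BJ)/def2-SVP as the reference, PBE0-D3(BJ)/def2-TZVP//B3LYP-D3(BJ)/def2-SVP gives a barrier, counted from the separated molecules, that is 2.5 kcal/mol higher, in electronic energy in the gas phase.

One level remains for you. On the same geometries it yields a barrier of 25.7 kcal/mol in electronic energy above the separated molecules at ωB97X-D/def2-TZVP//B3LYP-D3(BJ)/def2-SVP in the gas phase. Its value for the two ends is a reaction energy of -22.1 kcal/mol in electronic energy between the separate, relaxed molecules of the two sides at ωB97X-D/def2-TZVP//B3LYP-D3(BJ)/def2-SVP in the gas phase. With B3LYP-D3(BJ)/def2-SVP as the reference, ωB97X-D/def2-TZVP//B3LYP-D3(BJ)/def2-SVP gives a barrier, counted from the separated molecules, that is 8.7 kcal/mol higher, in electronic energy in the gas phase.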